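The question: how high is the barrier of the step `N[c:8]1o[cH:3][c:4](O)[c:1]1N>>N[C@:8]12O[C@H:3]1[C:4](O)=[C:1]2N`, which takes a furan with amino groups on C8 and C1 and a hydroxyl group on C4 to a bicyclic isomer, and what does that say for a next step of its kind? The bonds that change in this step: a carbon-carbon bond forms, an aromatic carbon-carbon bond becomes a double bond, two aromatic carbon-carbon bonds become single bonds and two aromatic carbon-oxygen bonds become single bonds; the members of its class, steps that start from one molecule, drawn from a public data set and recomputed here, share this pattern. Membership goes by the changing bonds and by which of them share an atom, not by what else the molecule bears; the largest member has 10 non-hydrogen atoms. In the furan `N[c:8]1o[cH:3][c:4](O)[c:1]1N`, C8 and C3 are the two ring carbons bonded to the oxygen, and no bond joins them. C3 carries one hydrogen. C4 stands between C3 and C1, and C1 stands next to C8. C8-C3 forms, joining the two carbons on the oxygen. C8-C1 drops to a single bond, and C4-C3 drops to a single bond. C4-C1 rises to a double bond, the one carbon-carbon double bond drawn in the product `N[C:1]1=[C:4](O)[C@@H:3]2O[C@:8]12N`. New in that product are a three-membered ring of C8, C3 and the oxygen and a four-membered ring of C8, C3, C4 and C1, which share C8-C3. C8 now bears four single bonds, to its amino group, the oxygen, C1 and C3, and C3 bears four, to hydrogen, the oxygen, C4 and C8. The hydroxyl group and the amino group of C1 now sit at the two ends of the double bond. Electronic energies in the gas phase, barriers from the minimum at the reactant end of the path; both levels on geometries from B3LYP-D3(BJ)/def2-SVP. This step's barrier reads 78.4 kcal/mol at B3LYP-D3(BJ)/def2-SVP and 76.1 kcal/mol at ωB97M-V/def2-TZVP, a move by -2.3 kcal/mol. The 61 steps of its class computed alike show -2.3 kcal/mol in the median for that change, eight of ten between -3.2 kcal/mol and -1.2 kcal/mol: this step lies inside that span. In eight of ten or more of these steps the class's median, added to the barrier at B3LYP-D3(BJ)/def2-SVP, gave the barrier at ωB97M-V/def2-TZVP to within 1.1 kcal/mol: on a next step of the class computed alike allow for that much. This step itself: 78.4 kcal/mol at B3LYP-D3(BJ)/def2-SVP against 76.1 kcal/mol at ωB97M-V/def2-TZVP, 2.3 kcal/mol apart; with the median added 76.1 kcal/mol, 0.0 kcal/mol apart: within the allowance. The 61 steps counted include this step.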